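`CO[C:1]1=[C:6](OC(C)C)[CH2:7][S:2](=O)(=O)[CH2:9]1>>CO[C:1]([C:6](OC(C)C)=[CH2:7])=[CH2:9].O=[S:2]=O`

`CO[C:1]1=[C:6](C(C)(C)C)[CH2:7][S:2](=O)(=O)[CH2:9]1>>CO[C:1]([C:6](C(C)(C)C)=[CH2:7])=[CH2:9].O=[S:2]=O`

One class holds both reactions shown: taken from left to right as drawn, either one is a cheletropic loss of sulfur dioxide from a 3-sulfolene to a diene.

From the isopropoxy member to the tert-butyl member one group is exchanged: the group on C6, joined to that atom through an oxygen in the isopropoxy member and through a quaternary carbon in the tert-butyl member. The left-hand side of each reaction holds one molecule, a five-membered ring of C1, C6, C7, S2 and C9, with a double bond between C1 and C6, a methoxy group on C1 and two oxygens on S2. The right-hand side holds two molecules: sulfur dioxide and an open-chain diene with the carbon sequence C7, C6, C1, C9. The bonds that change are the same in both members. C7-S2 and C9-S2 break, so S2 is bonded to its two oxygens alone. C7-C6 rises to a double bond, C1-C9 rises to a double bond, and C6-C1 drops to a single bond. The exchanged group stands directly on C6, an atom whose bonds change. On the left-hand side C6 is a ring carbon bonded to C7, which carries S2; on the right-hand side C6 is an inner carbon of the diene.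

A reaction energy is, for both members, the difference between the separate, relaxed molecules of the two sides, left-hand side subtracted from right-hand side; a difference of 1.0 kcal/mol or less is too close to call; above that, the lower reaction energy is the more negative or less positive one; the four reaction energies are electronic energies, computed at B3LYP-D3(BJ)/def2-SVP; the same structures, those optimised in the gas phase, are used in both media. The isopropoxy member's reaction energy in the gas phase amounts to 2.4 kcal/mol, the tert-butyl member's to 6.8 kcal/mol; the difference comes to 4.4 kcal/mol, and the lower value belongs to the isopropoxy member. Taken in a conductor-like polarizable continuum model of toluene, the reaction energy is 3.8 kcal/mol in the isopropoxy member's case and 8.9 kcal/mol in the tert-butyl member's: the isopropoxy member is lower in reaction energy by 5.1 kcal/mol. The difference, the tert-butyl member's reaction energy less the isopropoxy member's, is what a formal exchange would cost or give: the tert-butyl member's reaction forwards together with the isopropoxy member's backwards. As the medium changes, the isopropoxy member's reaction energy shifts by +1.4 kcal/mol, the tert-butyl member's by +2.1 kcal/mol: the difference goes from +4.4 kcal/mol to +5.1 kcal/mol, a change of 0.7 kcal/mol. Within the class (365 counted pairs from 285 reactions), this change of medium shifts a reaction energy by 1.7 kcal/mol and the difference within a pair by 0.2 kcal/mol, median sizes; in eight pairs out of ten the difference changes by at most 0.5 kcal/mol; 269 pairs can be ranked in the gas phase, and in the conductor-like model of toluene the ranking is unchanged in 262, reversed in none and lost, as too close, in 7; that count includes this pair. If a further pair from the class is to be judged, carry the difference in the gas phase over unchanged; eight times out of ten the difference in the conductor-like model of toluene lies within 0.5 kcal/mol of that; in 262 of the 269 ranked pairs the lower member stays the same; the 0.2 kcal/mol of a difference compares with 1.7 kcal/mol for a reaction energy on its own: at least double; whether the continuum model is right in itself, these counts do not say. For this pair the rule is off by 0.7 kcal/mol, a miss outside the 0.5 kcal/mol that covers eight pairs in ten; the isopropoxy member stays the lower member, in the gas phase and in the conductor-like model of toluene.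

How often such an estimate holds was counted on some computed cases of the class; for further cases it may hold less often.

On the same geometries the more reliable ωB97M-V/def2-TZVP gives gas-phase reaction energies of +11.2 kcal/mol for the isopropoxy member and +15.5 kcal/mol for the tert-butyl member.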